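`C1CC1[NH2+:8][BH3-:9].C1CC1[N:4]=[CH2:2]>>C1CC1[NH:8][BH2:9].C1CC1[NH:4][CH3:2]`

`C1CC1[NH2+:8][BH3-:9].Fc1ccccc1[N:4]=[CH2:2]>>C1CC1[NH:8][BH2:9].Fc1ccccc1[NH:4][CH3:2]`

Each of the two reactions drawn here, read from left to right, is a transfer of two hydrogens from an amine borane to an imine.

Both the cyclopropyl member and the 2-fluorophenyl member start from the same amine borane, `[BH3-:9][NH2+:8]C1CC1`. Its nitrogen, N8, carries a cyclopropyl group, the hydrogen H8 and a second hydrogen, and it is bonded to boron, B9, which holds three hydrogens, H9 among them. As drawn, N8 has a positive formal charge and B9 a negative one. The partner in both reactions is an imine with a methylene end, C2, double-bonded to N4. In both, H8-N8 and B9-H9 break, and H8-N4 and H9-C2 form. C2-N4 drops to a single bond. The one group that is changed sits directly on N4, an atom that gains a bond: cyclopropyl in the cyclopropyl member, 2-fluorophenyl in the 2-fluorophenyl member. The cyclopropyl group is a three-membered carbon ring. The 2-fluorophenyl group is a benzene ring with fluorine on the ring carbon next to the one attached to the imine nitrogen. One product is common to both: `[BH2:9][NH:8]C1CC1`, where N8 keeps its cyclopropyl group and one hydrogen, B9 keeps two hydrogens, and the formal charges are gone. The other product is an amine with the former H8 on N4 and a methyl group built from C2: `CNC1CC1` in the cyclopropyl member, `CNc1ccccc1F` in the 2-fluorophenyl member.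

The two barriers have the same kind of zero: the separated molecules; the geometries come from B3LYP-D3(BJ)/def2-SVP for both levels; every barrier below is an electronic energy in the gas phase; a gap is called only where it is larger than 1.0 kcal/mol.

For the cyclopropyl member the barrier at M06-2X/def2-TZVP is 12.1 kcal/mol, for the 2-fluorophenyl member it is 4.5 kcal/mol; the 2-fluorophenyl member's is the lower by 7.6 kcal/mol.

The barriers at ωB97M-V/def2-TZVP are 13.2 kcal/mol for the cyclopropyl member and 5.9 kcal/mol for the 2-fluorophenyl member; the 2-fluorophenyl member's is the lower by 7.3 kcal/mol.

With the change of level the cyclopropyl member's barrier moves by +1.1 kcal/mol and the 2-fluorophenyl member's by +1.4 kcal/mol; taken as the 2-fluorophenyl member's barrier less the cyclopropyl member's, the gap is -7.6 kcal/mol at M06-2X/def2-TZVP and -7.3 kcal/mol at ωB97M-V/def2-TZVP, a move of 0.3 kcal/mol.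

For the 149 pairs counted in this class, which 124 reactions make up, a barrier's move has a median size of 1.8 kcal/mol, a gap's move one of 0.2 kcal/mol, and eight of ten gaps move by no more than 0.5 kcal/mol; where the gap is called at M06-2X/def2-TZVP, in 92 pairs, the order holds at ωB97M-V/def2-TZVP in 84, turns in none and is too close to call in 8; the class's count takes in this pair too.

As for a further pair of this class, take the gap at M06-2X/def2-TZVP as the estimate of the gap at ωB97M-V/def2-TZVP, usually to within 0.5 kcal/mol; the barriers themselves move at least twice as far: 1.8 kcal/mol in the median against 0.2 kcal/mol; none of these numbers says how accurate either level is.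

Worked on this pair: a move of 0.3 kcal/mol, within the allowance of 0.5 kcal/mol; the order of the two holds, with the 2-fluorophenyl member the lower at M06-2X/def2-TZVP as at ωB97M-V/def2-TZVP.

How often such an estimate holds was counted on some computed cases of the class; for further cases it may hold less often.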